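At the reactant end of the path stands `C[CH:1]([OH:4])[O:5][C:8](=O)[CH2:6]C`, a single molecule with every bond as drawn. C1 carries a methyl group, the hydrogen H1, the hydroxyl oxygen O4 and the ester oxygen O5. O5 is bonded to the carbonyl carbon C8, and C8 is bonded to the methylene carbon C6 of an ethyl group. The products are `[H]/[O+:4]=[C-:1]/C`, `C[CH3:6]` and `O=[C:8]=[O:5]`. Reading the two sides against each other gives the list of changes. C1-O5 breaks and C6-C8 breaks, which cuts C8 and O5 out of the chain as carbon dioxide. C1-H1 breaks and C6-H1 forms, which hands the hydrogen from C1 to the departing ethyl group and makes ethane. C1-O4 rises to a double bond and C8-O5 rises to a double bond in the drawn structures. The reacting atoms C1, O5, C8, C6 and H1 form a ring of five atoms at the transition state.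

Three questions are open. Do the bonds change as one set, or in a sequence? Where on the path does the transition state lie? How high is the barrier?

Two conventions come ahead of the numbers: the bond orders are of Wiberg's kind, in the IAO basis and the charges are IAO charges; and energies are given in electronic energy at B3LYP-D3(BJ)/def2-SVP in the gas phase, unless something else is named, and a barrier is counted from the minimum at the reactant end of the path.

The place to start is the beginning of the stretch, with the two heavy-atom bonds of the ester on one side and the hydrogen between C1 and C6 on the other. 1% into the stretch of the path in which the bonds change, the electronic energy at B3LYP-D3(BJ)/def2-SVP in the gas phase stands at 19.7 kcal/mol above the minimum at the reactant end of the path; C6-H1 is 2.16 Å long (bond order 0.01), C1-H1 is 1.08 Å long (0.92), C6-C8 is 1.59 Å long (0.93), C1-O5 is 1.67 Å long (0.75).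

Which of the breaking bonds goes first? According to the calculation, along the path C1-O5 changes before C6-C8, and along the path C1-O5 changes before C1-H1. The midpoints locate this on the path: C1-O5 is half changed at 34% of the stretch of the path in which the bonds change, whereas C6-C8 is half changed at 55% of that stretch.

What remains is the hydrogen, which has one bond to give up and one to make. Is it released by C1 and then picked up by C6, or passed across in a single motion? In the computed path, along the path C1-H1 and C6-H1 change together.

The position of the saddle point can now be set against these midpoints: the transition state comes at 67% of the stretch of the path in which the bonds change. By the bond changes, judged by how far the bond changes have come, the transition state is late.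

The height of that point is the next question. The path's own summit corresponds to an 85.8 kcal/mol barrier in electronic energy above the minimum at the reactant end of the path at B3LYP-D3(BJ)/def2-SVP in the gas phase. A single-point energy on the same geometries yields a 91.4 kcal/mol barrier in electronic energy above the minimum at the reactant end of the path at ωB97M-V/def2-TZVP//B3LYP-D3(BJ)/def2-SVP in the gas phase.

Beyond the saddle point the things to look at are the distances between the three fragments and the new bond of ethane. 98% into the stretch of the path in which the bonds change, the electronic energy at B3LYP-D3(BJ)/def2-SVP in the gas phase stands at 59.2 kcal/mol above the minimum at the reactant end of the path; C6-H1 is 1.09 Å long (bond order 0.87), C1-H1 is 1.97 Å long (0.07), C6-C8 is 2.76 Å long (0.01), C1-O5 is 2.41 Å long (0.05).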